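Notes for later, starting from the drawing. The first partner, `[cH:5]1[cH:11][n:6][n:7][cH:1][n:10]1`, is a six-membered ring with three nitrogens. In it, C1 sits between N7 and N10, while C11 has N6 on one side and C5 on the other. The second partner is `[CH2:9]=[CH:3]C(=O)C(C)(C)C`. There C3 carries the carbonyl group with its tert-butyl group, and C9 is the bare methylene end.

The reaction as drawn: `[cH:5]1[cH:11][n:6][n:7][cH:1][n:10]1.CC(C)(C)C(=O)[CH:3]=[CH2:9]>>CC(C)(C)C(=O)[C@@H:3]1[C@H:1]2[N:7]=[N:6][C@H:11]([CH:5]=[N:10]2)[CH2:9]1`.

As drawn, from left to right, this step is a Diels-Alder reaction of an azine with an alkene.

Two bonds form, C11-C9 and C1-C3. N6-N7 and C5-N10 each rise to a double bond. C9-C3, C11-N6, N7-C1, C5-C11 and C1-N10 each drop to a single bond.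

The forecaster reasoned that the ring and the vinyl ketone would be a poor electronic match, since both should be electron-poor. It expected deformation of the ring to add to the cost. So the barrier should stand clearly above that of well-matched partners. The forecaster judged C11 the more nucleophilic ring carbon and C9 the electrophilic end of the enone. C1 should be the poorer nucleophile and C3 the weaker acceptor. The forecaster concluded that C11-C9 should run ahead of C1-C3 along the path. The forecaster reasoned that barrier and driving force would place the transition state around the middle of the path. It expected one passage, with no intermediate and no hidden second stage.

Now the calculation. The bond orders are of Wiberg's kind, in the IAO basis. Barriers are counted from the complex of the two partners; unless something else is named they are given in electronic energy, in the gas phase, at B3LYP-D3(BJ)/def2-SVP.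

To follow along the path: C11-C9 and C1-C3. 24% into the stretch of the path in which the bonds change, the electronic energy at B3LYP-D3(BJ)/def2-SVP in the gas phase stands at 15.1 kcal/mol above the complex of the two partners; C11-C9 is 2.36 Å long (bond order 0.15), C1-C3 is 2.51 Å long (0.10).

How high is the saddle point? It comes with a 21.7 kcal/mol barrier in electronic energy above the complex of the two partners at B3LYP-D3(BJ)/def2-SVP in the gas phase. Beside it stands a 23.5 kcal/mol barrier in electronic energy above the complex of the two partners at ωB97M-V/def2-TZVP//B3LYP-D3(BJ)/def2-SVP in the gas phase. Height of the barrier: the blind forecast of 24.0 kcal/mol for the barrier in electronic energy above the complex of the two partners at B3LYP-D3(BJ)/def2-SVP in the gas phase was 2.3 kcal/mol too high.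

Where does the transition state lie? The transition state comes at 52% of the stretch of the path in which the bonds change. The blind forecast that the transition state would be central holds: judged by how far the bond changes have come, the transition state is central.

Do C11-C9 and C1-C3 change together or one after the other? C11-C9 reaches half of its change at 53% of the stretch of the path in which the bonds change, and C1-C3 reaches half of its change at 63% of that stretch. On the sequence, the blind forecast that C11-C9 would change before C1-C3 along the path has the numbers leaning its way: they put C11-C9 ahead, though not by enough on every measure for a firm call. The forecast that the path would run in one stage holds: the path runs in one stage.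

Back to C11-C9 and C1-C3 once more. 97% into the stretch of the path in which the bonds change, the electronic energy at B3LYP-D3(BJ)/def2-SVP in the gas phase stands at 0.8 kcal/mol below the complex of the two partners; C11-C9 is 1.59 Å long (bond order 0.92), C1-C3 is 1.75 Å long (0.82). The point at 97% of that stretch is not the path's end: its energy stands 5.6 kcal/mol above the minimum at the product end of the path. The calculation gives a reaction energy of -6.4 kcal/mol in electronic energy between the minima at the two ends of the path at B3LYP-D3(BJ)/def2-SVP in the gas phase. For steps of this kind the more reliable ωB97M-V/def2-TZVP puts the reaction energy about 6 kcal/mol lower than B3LYP-D3(BJ)/def2-SVP does, which would make it about -12 kcal/mol for this step.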